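Fused rings come first in `C1(c2cccs2)=[N:5]C2N(C(C(F)(F)F)=C1)NCC=2[C:1](=[O:3])[NH:4][c:6]1noc(c1)C`, molecule A: a five-membered ring holding two adjacent nitrogens shares a carbon-nitrogen edge with a six-membered ring. That six-membered ring carries a trifluoromethyl group and a thiophene ring, and N5 sits in it, bonded to the fusion carbon. C1 hangs off the five-membered ring, on the carbon bonded to that same fusion carbon. C1-O3 is the carbonyl, and N4 links C1 to C6 of an isoxazole ring with a methyl group on it. The second drawing, `[NH:10]([c:8]1c(=O)oc2c(cccc2)c1)[C:11](CNCc1cccnc1)=[O:7]`, molecule B, has a benzene ring fused to a six-membered lactone ring, which makes it a coumarin. C8 is the lactone ring carbon beside the ring carbonyl, and it holds N10. C11-O7 is the amide carbonyl, and C11 carries an open chain: a methylene, an amine nitrogen, another methylene, then a pyridine ring.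

Each shows a turn around the carbon-nitrogen bond in an N-aryl amide.

The axis looks alike in both drawings: a carbonyl carbon joined to a nitrogen that bears a hydrogen and a ring carbon. The differences start at the carbonyl carbon. C1 has a ring carbon as its other neighbour, with N5 lying just beyond it, while C11 has a chain methylene and no ring atom nearby. The nitrogen's ring is an isoxazole in molecule A and a lactone ring in molecule B.

The source of the structures and energies is OrbMol v2 (a neural network potential).

Start with molecule A, and keep an eye on what faces the carbonyl oxygen.

Values are gas-phase electronic energy, measured from the starting minimum.

The turn here costs a barrier of 9.4 kcal/mol for molecule A.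

One starting conformer of each molecule was followed.

C6 and H4 of molecule A trade places: C6 is on the side of O3 at the outset, H4 at the finish. C1-N4 of molecule A reads 1.45 Å at the top, against 1.38 Å at the outset and 1.40 Å at the finish. The distance H4···N5 of molecule A moves from 2.1 Å through 2.8 Å at the top to 4.1 Å. The end of molecule A lies at 0.4 kcal/mol against the start, which counts as level.

The potential was fitted to ωB97M-V/def2-TZVPD.

Now the coumarin, tracked the same way. The side of O7 of molecule B is held by C8 at the outset and by H10 at the finish. C11-N10 of molecule B moves from 1.36 Å through 1.44 Å at the top to 1.37 Å. N10-C8 of molecule B turns as well on the way. Getting over the top takes a barrier of 15.2 kcal/mol for molecule B. The second minimum of molecule B sits 4.5 kcal/mol above the first.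

Each molecule has a single computed saddle point here, and more may exist.

Now set the two climbs beside each other.

The barrier of molecule B is 5.8 kcal/mol higher than that of molecule A.

Before pinning that gap on the axis, I look back at the drawings: fused rings, thiophene and isoxazole on one side, coumarin, chain and pyridine on the other.

These molecules differ in more than the groups beside the axis.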